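Start with me at the reactant end of the path, before any bond has started to change. The step, with its reacting atoms labelled, runs `CCC[C:5]#[N+:8][S-:9].c1cc([CH:6]=[CH2:7])co1>>CCC[C:5]1=[N:8][S:9][C@@H:6](c2ccoc2)[CH2:7]1`. The step drawn here, read from left to right, is a 1,3-dipolar cycloaddition of a nitrile sulfide to an alkene.

What do you have on the left? Two separate molecules. The first, `CCC[C:5]#[N+:8][S-:9]`, is the nitrile sulfide, and its reacting part is a chain of three atoms: C5, N8 and S9. Read the drawing closely. C5 is joined to N8 by a triple bond, N8 carries a formal plus charge, and S9, at the end of the chain, carries a formal minus charge. C5 bears a straight propyl group. The second molecule, `[CH2:7]=[CH:6]c1ccoc1`, is the alkene, and its reacting part is the double bond between C6 and C7. C6 bears one hydrogen and a furan ring. That ring is joined through a carbon with no bond to the ring oxygen. C7 is a bare methylene end with no substituent.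

Now, what does the right side hold? One neutral molecule, `CCC[C:5]1=[N:8][S:9][C@@H:6](c2ccoc2)[CH2:7]1`, with a five-membered ring. Walk around that ring and you meet C5, N8, S9, C6 and C7, and then you are back at C5.

Which bonds change? Two bonds form. C5-C7 forms between the propyl-bearing carbon and the methylene end. S9-C6 forms between the sulfur and the furan-bearing carbon. Meanwhile, C5-N8 drops to a double bond, and C7-C6 drops to a single bond. Nothing breaks, and the link between nitrogen and sulfur stays a single bond as drawn on both sides.

Where do the groups end up? The propyl group stays on C5, which now stands in the ring with its double bond to N8. The furan ring stays on C6, which is now bonded to S9, to C7, to the furan ring and to one hydrogen. The drawing gives C6 one defined configuration. C7 remains a methylene, now lying in the ring between C5 and C6. The formal charges on N8 and S9 are gone.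

A bond's progress is the share made of its change in Wiberg bond order from end to end of the path; the energies, electronic, in the gas phase, at B3LYP-D3(BJ)/def2-SVP, count from the complex of the two partners. The barrier comes to 14.6 kcal/mol, the reaction energy to -30.5 kcal/mol. The saddle point has C5-C7 at 2.18 Å (bond order 0.30) and S9-C6 at 2.93 Å (bond order 0.20). At the saddle point the two forming bonds have come 26% of their way on the mean; its class, 410 steps computed alike, has a median of 27%, with eight of ten from 22% to 32%: this step lies inside that span. These steps split at their median reaction energy, -33.6 kcal/mol: the more downhill half has its saddle points at a median of 26%, the other half at 29%: in this class the bonds have come less far at the saddle points of the more downhill steps; this step is of the less downhill half. Its class beside two others computed alike, in the order of their median reaction energies; each gives that median and the median of how far the bonds have come at the saddle points: this step's own class, 410 steps: -33.6 kcal/mol, 27%; 90 steps of the kind a Wolff rearrangement: -23.2 kcal/mol, 40%; 34 steps of the kind a Nazarov cyclisation: -2.8 kcal/mol, 45%. With the geometries unchanged, a better level, ωB97M-V/def2-TZVP, gives this step a barrier of 18.7 kcal/mol and a reaction energy of -39.1 kcal/mol. At ωB97M-V/def2-TZVP the median reaction energy for this step's class would be about -44 kcal/mol in place of -33.6 kcal/mol. At ωB97M-V/def2-TZVP the median reaction energy for the Wolff rearrangement would be about -33 kcal/mol in place of -23.2 kcal/mol.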